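The forecaster had the structures and the bonds that change. It had no energy, no length and no charge from the calculation. I start from the same drawing: `COc1ccc([C:4]#[N+:8][N-:7]C)cc1.Br[C:6]#[CH:2]>>COc1ccc(-[c:4]2[n:8][n:7](C)[cH:2][c:6]2Br)cc1`. As drawn, from left to right, this step is a 1,3-dipolar cycloaddition of a nitrile imine to an alkyne. Partner A is `C[N-:7][N+:8]#[C:4]c1ccc(OC)cc1`, which bears C4, N7 and N8, and partner B is `[CH:2]#[C:6]Br`, which bears C2 and C6.

I read the atoms one by one. Partner A carries the methoxyphenyl group on C4 and a methyl on N7. N8 stands between C4 and N7. Partner B carries bromine on C6 and hydrogen on C2. Two bonds form, C4-C6 and N7-C2. The product holds a five-membered ring.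

Now the forecaster's line of thought. It reasoned that the methoxyphenyl group would raise the dipole's filled orbital and push electron density toward C4. It reasoned that the bromine would make partner B an acceptor. The forecaster expected that electronic match to keep the barrier down. It thought that partner B would be a weaker partner than an activated alkene. The forecaster reasoned that the bromine near the aryl group would add some cost. The barrier was expected to start from a pre-reaction complex of the two partners.

The forecaster pictured a dipole with long reach, and it concluded that both forming bonds should still be long at the transition state. It judged that the transition state should be early. The carbon-carbon contact was expected to be the main orbital contact, with bromine standing at that end. The forecaster reasoned that the nitrogen contact to the small carbon C2 would escape that cost. It expected the two distances to be fairly similar, with N7-C2 slightly shorter.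

I turn to the calculation. The saddle point has a single imaginary frequency of 321i cm-1. Along the path the bonds change in one stage. I look at the mode itself. C4-C6 makes up 64% of the stretching of the two forming bonds in the imaginary mode, and N7-C2 makes up 36% of the stretching of the two forming bonds in the imaginary mode.

Now the carbon-carbon distance. The optimised structure has C4-C6 at 2.44 Å at the transition state. The forecast of 2.30 Å for C4-C6 came out 0.14 Å too short, which counts as a hit.

I move to the nitrogen end, where the same structure has N7-C2 at 2.40 Å. The forecast of 2.25 Å for N7-C2 came out 0.15 Å too short, which counts as a hit.

For comparison I set beside these C4-C6 at 1.43 Å at the product end of the path and N7-C2 at 1.36 Å.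

How far have the bonds come? By bond order is meant the Wiberg bond order in the IAO basis, by charge the IAO charge, at B3LYP-D3(BJ)/def2-SVP. The saddle point carries C4-C6 with a bond order of 0.18 at the transition state and N7-C2 with a bond order of 0.19. In the same structure I read C4-N8 with a bond order of 2.06 and C6-C2 with a bond order of 2.64. Charge has moved between the partners: partner A has given up 0.11 e of charge at the transition state, and partner B has taken up 0.11 e of charge at the transition state. On average the two forming bonds stand at 14% of their change in bond order at the transition state. The blind forecast that the transition state would be early holds: the transition state is early.

Now the energies. Energies are given in electronic energy at ωB97X-D/def2-TZVP//B3LYP-D3(BJ)/def2-SVP in the gas phase, unless something else is named, and a barrier is counted from the complex of the two partners. Across the path I note a reaction energy in electronic energy between the minima at the two ends of the path at ωB97X-D/def2-TZVP//B3LYP-D3(BJ)/def2-SVP in the gas phase that comes to -110.2 kcal/mol.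

I check the continuum media next. Going from the gas phase to the SMD (solvation model based on density) continuum model of acetonitrile at B3LYP-D3(BJ)/def2-SVP, in electronic energy, lowers the barrier, counted from the complex of the two partners, by 1.3 kcal/mol. Going from the gas phase to the SMD (solvation model based on density) continuum model of toluene at B3LYP-D3(BJ)/def2-SVP, in electronic energy, moves the barrier, counted from the complex of the two partners, by 0.5 kcal/mol, which counts as about the same.

Last comes the climb itself. On the geometries optimised at B3LYP-D3(BJ)/def2-SVP, the saddle point's and those of the minima on both sides, the barrier in electronic energy above the complex of the two partners in the gas phase comes to 10.6 kcal/mol at B3LYP-D3(BJ)/def2-SVP, 11.4 kcal/mol at B3LYP/6-31G(d), 9.3 kcal/mol at B3LYP-D3(BJ)/6-31G(d), 13.0 kcal/mol at ωB97X-D/def2-SVP and 13.6 kcal/mol at ωB97X-D/def2-TZVP. The blind forecast of 12.0 kcal/mol for the barrier in electronic energy above the complex of the two partners at ωB97X-D/def2-TZVP//B3LYP-D3(BJ)/def2-SVP in the gas phase came out 1.6 kcal/mol too low, which counts as a hit.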